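Question: how high is the barrier, and what does the saddle point look like, when `C=C(O)O` and `C/C=C\C` combine to give the four-membered ring `C[C@@H]1CC(O)(O)[C@@H]1C`?

The forecaster could see the drawn structures, the list of bonds that change, the level of theory and the medium; it could see no number of the calculation. The labelled reaction is `O[C:8](O)=[CH2:7].C/[CH:6]=[CH:9]\C>>C[C@H:6]1[C:8](O)(O)[CH2:7][C@H:9]1C`. Two carbon-carbon bonds form, C9-C7 and C6-C8, and the four reacting atoms make up a ring of four at the transition state. C8 bears the two hydroxyl groups, C7 is a methylene end, and C6 and C9 each bear one methyl group. C9-C6 drops to a single bond, and C8-C7 drops to a single bond as well.

The forecaster reasoned that a closure of two alkenes into a four-membered ring would be orbitally disfavoured if both new bonds were made evenly. It therefore expected an uneven, diradical-like transition state, and it expected that such a transition state would carry a barrier above those of six-electron cycloadditions. The forecaster argued that making C9-C7 would leave the unpaired character on C8 and C6. It thought that the oxygen lone pairs of the two hydroxyl groups would delocalise that character on C8, and it judged that the alternative would place it less well on C7 and C9. C9-C7 was thus expected to be the short contact at the transition state, and C6-C8 was expected to remain the long one. The forecaster held that the hydroxyl groups would take something off the barrier. It concluded that a transition state balancing one made and one unmade bond should sit centrally between the two sides.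

Now the geometry. The calculation gives C9-C7 at 2.09 Å and C6-C8 at 2.25 Å at the transition state. For the electronic picture, by bond order is meant the Wiberg bond order in the IAO basis, by charge the IAO charge, at B3LYP-D3(BJ)/def2-SVP on the data set's geometries. At the saddle point the calculation finds C9-C7 with a bond order of 0.41 at the transition state and C6-C8 with a bond order of 0.25. The two former double bonds appear as C9-C6 with a bond order of 1.22 and C8-C7 with a bond order of 1.10. On how far each new bond has come: C9-C7 stands at 42% of its change in bond order, and C6-C8 stands at 27% of its change in bond order. For the pair, the two forming bonds have made 34% of their change in bond order on average, and the calculation gives a synchronicity of 0.78 at the transition state. The charges on the ketene-acetal carbons come out as 0.56 e on C8 at the transition state and -0.54 e on C7.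

Next the energies. As a convention, energies are given in electronic energy at B3LYP-D3/TZVP in the gas phase, unless something else is named, and a barrier is counted from the separate reactants, each as the data set optimised it on its own. The energies are the RGD1 data set's own, at B3LYP-D3/TZVP; the set assigned the saddle point to this reaction with a trained classifier and reports no path followed from it at a DFT level; bond orders and charges are ours, at B3LYP-D3(BJ)/def2-SVP on the data set's geometries. The calculation gives a barrier of 58.7 kcal/mol in electronic energy at B3LYP-D3/TZVP in the gas phase (above the separate reactants, each as the data set optimised it on its own). For the step as a whole it gives a reaction energy of -24.3 kcal/mol in electronic energy at B3LYP-D3/TZVP in the gas phase (between the molecules of the two sides, each as the data set optimised it on its own). For the back reaction it gives an 82.9 kcal/mol reverse barrier in electronic energy at B3LYP-D3/TZVP in the gas phase (above the product as the data set optimised it on its own).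

The verdicts, item by item. On the contact at the methylene end: the blind forecast of 2.05 Å for C9-C7 at the transition state came out 0.04 Å too short, which counts as a hit. On the contact at the carbon with the hydroxyl groups: the forecast of 2.60 Å for C6-C8 came out 0.35 Å too long. On the position of the saddle point: the blind forecast that the transition state would be central does not hold: the saddle point is early. On the height of the barrier: the blind forecast of 38.0 kcal/mol for the barrier in electronic energy at B3LYP-D3/TZVP in the gas phase (above the separate reactants, each as the data set optimised it on its own) came out 20.7 kcal/mol too low.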